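Reading `C=CC[N+:4](=[CH2:3])[O-:8].COC(OC)[CH:7]=[CH2:5]>>C=CC[N:4]1[CH2:3][C@H:7](C(OC)OC)[CH2:5][O:8]1` from left to right, two bonds have to be made, C3-C7 and O8-C5. Nothing is broken outright in the drawing: C3-N4 drops to a single bond, and C7-C5 drops to a single bond.

The step drawn here, read from left to right, is a 1,3-dipolar cycloaddition of a nitrone to an alkene.

As a synthetic chemist I look at the two starting materials one at a time. On the left sits `C=CC[N+:4](=[CH2:3])[O-:8]`. C3 is a methylene end, double-bonded to N4; N4 is drawn with a plus sign, O8 on it with a minus sign, and an allyl group hangs on N4 as well. That allyl group keeps its own double bond on both sides of the arrow. The partner is `[CH2:5]=[CH:7]C(OC)OC`, a terminal alkene: C5 is the methylene end, and C7 carries the dimethoxymethyl group. C3 pairs with C7, and O8 pairs with C5.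

On the right stands `C=CC[N:4]1[CH2:3][C@H:7](C(OC)OC)[CH2:5][O:8]1`. Its ring has five members, N4, C3, C7, C5 and O8 in that order, with O8 bonded back to N4. The allyl group stays on N4, the dimethoxymethyl group now sits on the ring carbon C7, and C7 is a stereocentre. The path studied here passes through the exo transition state, with dimethoxymethyl as the reference group.

Anyone planning this reaction wants to know three things: how the reacting ends stand along the path, where the top of the climb lies, and how high it is. Unless something else is named, an energy here is an electronic energy at B3LYP-D3(BJ)/def2-SVP in the gas phase and a barrier is counted from the complex of the two partners. Likewise, by bond order is meant the Wiberg bond order in the IAO basis, by charge the IAO charge.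

How far apart do C3 and C7 stand, and O8 and C5? 3% into the stretch of the path in which the bonds change, the electronic energy at B3LYP-D3(BJ)/def2-SVP in the gas phase stands at 8.2 kcal/mol above the complex of the two partners; C3-C7 is 2.83 Å long (bond order 0.05), O8-C5 is 2.59 Å long (0.06).

Now the same atoms again: C3 with C7, O8 with C5. 49% into that stretch the energy stands at 16.2 kcal/mol; C3-C7 is 2.25 Å long (bond order 0.32), O8-C5 is 2.17 Å long (0.30).

The path goes on beyond the point at 49% of that stretch: the energy there is still 40.4 kcal/mol above the minimum at the product end of the path. The calculation gives a -24.2 kcal/mol reaction energy at B3LYP-D3(BJ)/def2-SVP in the gas phase, in electronic energy, between the minima at the two ends of the path.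

Where does the transition state lie? The transition state is reached at 52% of the stretch of the path in which the bonds change.

How high is the climb to it? The step carries a 16.3 kcal/mol barrier at B3LYP-D3(BJ)/def2-SVP in the gas phase, in electronic energy, above the complex of the two partners. Beside it stands an 18.0 kcal/mol barrier at ωB97M-V/def2-TZVP//B3LYP-D3(BJ)/def2-SVP in the gas phase, in electronic energy, above the complex of the two partners.

How far have the bond changes come at the top? Judged by how far the bond changes have come at the transition state, 37% on average (under 40% early, over 60% late), the transition state is early; the per cent of the stretch says where it lies on the way, which is another measure. Along the path the bonds change in one stage.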